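`Clc1ccc([C:5]#[N+:6][S-:1])cc1.O=C[CH:2]=[CH2:7]>>O=C[C@H:2]1[S:1][N:6]=[C:5](c2ccc(Cl)cc2)[CH2:7]1`

`Clc1ccc([C:5]#[N+:6][S-:1])cc1.COC(=O)[CH:2]=[CH2:7]>>COC(=O)[C@@H:2]1[S:1][N:6]=[C:5](c2ccc(Cl)cc2)[CH2:7]1`

One class holds both reactions shown: taken from left to right as drawn, either one is a 1,3-dipolar cycloaddition of a nitrile sulfide to an alkene.

A single group separates the two structures: where the formyl member carries a formyl group on C2, the methoxycarbonyl member carries a methoxycarbonyl group. On the left-hand side of each reaction stand two molecules. One is the nitrile sulfide, identical in both members: S1 is bonded to N6, N6 is joined by a triple bond to C5, and C5 bears the para-chlorophenyl ring; the drawing places a formal negative charge on S1 and a formal positive charge on N6. The other is a terminal alkene, whose double bond joins the methylene carbon C7 to C2. On the right-hand side stands one molecule, without formal charges, holding a five-membered ring of S1, N6, C5, C7 and C2. Two bonds are new there: C5-C7 forms, and S1-C2 forms. C7-C2 drops to a single bond. C5-N6, drawn triple on the left-hand side, is drawn double on the right-hand side. The changed group sits on C2 on both sides, directly on an atom whose bonds change: on an alkene carbon in the reactant, and on the ring carbon bonded to S1 in the product. Within the group, the carbonyl carbon attached to C2 bears a hydrogen in the formyl member and a methoxy group in the methoxycarbonyl member.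

Only the level changes; the reaction energies stay electronic and in the gas phase; lower means further towards the negative; at 1.0 kcal/mol or less apart, two reaction energies are too close to call; the same structures, those optimised at B3LYP-D3(BJ)/def2-SVP, are used at both levels; either member's reaction energy is a difference between the separate, relaxed molecules of the two sides: right-hand side less left-hand side. Taken at B3LYP-D3(BJ)/def2-SVP, the reaction energy is -43.7 kcal/mol in the formyl member's case and -44.5 kcal/mol in the methoxycarbonyl member's, 0.8 kcal/mol from each other: no lower member is named. The reaction energies at B3LYP-D3(BJ)/def2-TZVP are -39.9 kcal/mol (the formyl member) and -41.2 kcal/mol (the methoxycarbonyl member), so that the methoxycarbonyl member lies 1.3 kcal/mol lower. The methoxycarbonyl member's reaction energy less the formyl member's equals the energy of an exchange on paper, in which the methoxycarbonyl member's reaction runs forwards and the formyl member's backwards. The shifts from B3LYP-D3(BJ)/def2-SVP to B3LYP-D3(BJ)/def2-TZVP are +3.8 kcal/mol (the formyl member) and +3.3 kcal/mol (the methoxycarbonyl member); the difference was -0.8 kcal/mol and becomes -1.3 kcal/mol: a change of 0.5 kcal/mol. For 1,143 counted pairs from 638 reactions of the class, signs aside, the median is 3.6 kcal/mol for a reaction energy's shift and 0.5 kcal/mol for a difference's change, and 1.1 kcal/mol bounds the change in eight pairs out of ten; ranking is possible at B3LYP-D3(BJ)/def2-SVP for 887 pairs: at B3LYP-D3(BJ)/def2-TZVP the ranking comes out the same in 827, opposite in none, too close to call in 60; the pairs counted for the class include this pair. Given a further pair from this class, estimate the difference at B3LYP-D3(BJ)/def2-TZVP by the one at B3LYP-D3(BJ)/def2-SVP; eight times out of ten the two lie within 1.1 kcal/mol; the lower member stays the lower in 827 of 887 pairs that can be ranked; for a single reaction energy the median shift is 3.6 kcal/mol: at least twice a difference's 0.5 kcal/mol; the 1.1 kcal/mol reflects how the differences scatter, not how accurate either level is. The rule, applied to this pair, misses by 0.5 kcal/mol, within the 1.1 kcal/mol allowed; the call is too close at B3LYP-D3(BJ)/def2-SVP; at B3LYP-D3(BJ)/def2-TZVP the lower reaction energy belongs to the methoxycarbonyl member.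

How often such an estimate holds was counted on some computed cases of the class; for further cases it may hold less often.

The reaction energies are better taken from ωB97M-V/def2-TZVP, which on the same geometries gives -51.6 kcal/mol for the formyl member and -52.4 kcal/mol for the methoxycarbonyl member.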